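The azide `Fc1ccc([N:3]=[N+:7]=[N-:9])cc1` has three nitrogens in a row. N3 carries the fluorophenyl ring, with the fluorine para to that nitrogen. N7 in the middle bears the positive formal charge, and the terminal N9 bears the negative formal charge and no substituent. The alkene `N#C[C:1](C#N)=[CH2:8]` has two different ends: C1 carries two cyano groups, and C8 is a bare methylene end with two hydrogens.

Which bonds can form between these two molecules? Each end of the azide, N3 and N9, can meet each end of the alkene, so two orientations exist, and each joins the molecules by two new bonds. On the substituted carbon at terminal nitrogen path, N3-C8 forms and N9-C1 closes the ring: `Fc1ccc([N:3]=[N+:7]=[N-:9])cc1.N#C[C:1](C#N)=[CH2:8]>>N#C[C:1]1(C#N)[N:9]=[N:7][N:3](c2ccc(F)cc2)[CH2:8]1`. The product is `N#C[C:1]1(C#N)[CH2:8][N:3](c2ccc(F)cc2)[N:7]=[N:9]1`. On the substituted carbon at substituted nitrogen path, N3-C1 forms and N9-C8 closes the ring: `Fc1ccc([N:3]=[N+:7]=[N-:9])cc1.N#C[C:1](C#N)=[CH2:8]>>N#C[C:1]1(C#N)[N:3](c2ccc(F)cc2)[N:7]=[N:9][CH2:8]1`. Its product is `N#C[C:1]1(C#N)[CH2:8][N:9]=[N:7][N:3]1c1ccc(F)cc1`. In both, C1-C8 and N3-N7 each drop to a single bond, and the product holds a five-membered ring of three nitrogens and two carbons. In the one product the fluorophenyl ring stands on the nitrogen next to C8; in the other it stands on the nitrogen next to C1.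

Which pairing should come with the lower barrier? The forecaster reasoned that the two cyano groups would pull density strongly out of the double bond. It reasoned that the empty orbital of the alkene would therefore be concentrated on C8. The forecaster thought that the azide would act as the nucleophilic partner, with its filled orbital polarized toward N3. The forecaster reasoned that matching the large coefficients would pair N3 with C8 and N9 with C1. The forecaster argued that the other pairing would bring the fluorophenyl ring into contact with the two cyano groups on C1. The forecaster expected that the substituted carbon at terminal nitrogen path would have the lower barrier. The forecaster judged that the gap would be a clear one and no near tie.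

What follows is electronic energy at ωB97M-V/def2-TZVP on geometries from B3LYP-D3(BJ)/def2-SVP in the gas phase, with each barrier counted from the separated molecules, wherever nothing else is named. The blind forecast that the substituted carbon at terminal nitrogen path would have the lower barrier holds: the barrier in electronic energy above the separated molecules at ωB97M-V/def2-TZVP//B3LYP-D3(BJ)/def2-SVP in the gas phase on the substituted carbon at terminal nitrogen path, 15.3 kcal/mol, is lower than that on the substituted carbon at substituted nitrogen path, 17.3 kcal/mol. As for the size of the gap, the blind forecast of 3.0 kcal/mol for the gap by which the substituted carbon at terminal nitrogen path would lie below the other, both barriers taken in electronic energy above the separated molecules at ωB97M-V/def2-TZVP//B3LYP-D3(BJ)/def2-SVP in the gas phase, came out 1.0 kcal/mol too large, which counts as a hit.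

What do the two saddle points look like? By bond order is meant the Wiberg bond order in the IAO basis, at B3LYP-D3(BJ)/def2-SVP. One saddle point has lengths of 1.92 Å for N3-C8 and 2.38 Å for N9-C1 at the transition state of the substituted carbon at terminal nitrogen path. The rival saddle point has lengths of 2.34 Å for N3-C1 and 1.88 Å for N9-C8 at the transition state of the substituted carbon at substituted nitrogen path. At the transition state of the substituted carbon at substituted nitrogen path, N3-C1 is less advanced than N9-C8.

How do the two paths stand against each other in the calculation? The barrier in electronic energy above the separated molecules at ωB97M-V/def2-TZVP//B3LYP-D3(BJ)/def2-SVP in the gas phase of the substituted carbon at substituted nitrogen path lies 2.0 kcal/mol above that of the substituted carbon at terminal nitrogen path. At ωB97M-V/def2-TZVP, the substituted carbon at terminal nitrogen path is favoured over the substituted carbon at substituted nitrogen path, of the paths computed. The levels tried are divided over this verdict, and the same path comes out ahead at only some of them.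

Where do the two saddle points stand along their paths? The transition state is early in both paths. How much of the bond change has been made there? The mean share of their change in bond order that the two forming bonds have made at the transition state of the substituted carbon at terminal nitrogen path, 37%, and that at the transition state of the substituted carbon at substituted nitrogen path, 37%, are about the same. And how evenly do the two forming bonds share it? The synchronicity at the transition state of the substituted carbon at substituted nitrogen path, 0.61, is smaller than that at the transition state of the substituted carbon at terminal nitrogen path, 0.71.

How do the two products stand in energy? The reaction energy in electronic energy between the separate, relaxed molecules of the two sides at ωB97M-V/def2-TZVP//B3LYP-D3(BJ)/def2-SVP in the gas phase on the substituted carbon at terminal nitrogen path, -20.2 kcal/mol, and that on the substituted carbon at substituted nitrogen path, -20.0 kcal/mol, are about the same.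

And the barriers at the level of the geometries? The barrier in electronic energy above the separated molecules at B3LYP-D3(BJ)/def2-SVP in the gas phase on the substituted carbon at terminal nitrogen path, 10.7 kcal/mol, and that on the substituted carbon at substituted nitrogen path, 10.2 kcal/mol, are about the same.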